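`CC(=O)[C@@:3]1(C)[CH2:5][CH:8]=[N:6]1`

Take nothing from this drawing that it does not show. The reactant has a four-membered ring that holds one nitrogen and three carbons. C3 bears a methyl group and an acetyl group, and its other two bonds run to C5 and N6. C5 is a methylene carbon between C3 and C8. C8 bears one hydrogen and is double-bonded to N6, and N6 bears no hydrogen. The carbonyl of the acetyl group stands next to C3 and is drawn alike on both sides.

The reaction as drawn is `CC(=O)[C@@:3]1(C)[CH2:5][CH:8]=[N:6]1>>CC(=O)/[C:3](C)=[N:6]\[CH:8]=[CH2:5]`. Compare the two sides atom by atom. C5-C3 breaks. C5-C8 rises to a double bond, and N6-C3 rises to a double bond. C8-N6 drops to a single bond. C3 keeps its methyl group and its acetyl group. C3 is drawn as a stereocentre on the left; on the right it has three neighbours and is no stereocentre. N6 now stands between C3 and C8 in an open chain, and C5 is a methylene end on C8. The drawing is silent on what the path does with these bonds, and a sceptic takes no word for it.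

The step drawn here, read from left to right, is a four-electron ring opening of a 1-azetine.

Here the level is B3LYP-D3(BJ)/def2-SVP in the gas phase, energies are told in electronic energy and a barrier is measured from the minimum at the reactant end of the path, save where something else is named. By bond order is meant the Wiberg bond order in the IAO basis, by charge the IAO charge. The path runs in one stage.

Where does the transition state lie? 43% of the stretch of the path in which the bonds change lies before the transition state. And how far has the bond change come at that point? Judged by how far the bond change has come at the transition state, 49% (under 40% early, over 60% late), the transition state is central; the per cent of the stretch says where it lies on the way, which is another measure. How high does the reactant have to climb to reach it? The path has a barrier of 26.6 kcal/mol in electronic energy above the minimum at the reactant end of the path at B3LYP-D3(BJ)/def2-SVP in the gas phase. Beside that stands a barrier of 30.5 kcal/mol in electronic energy above the minimum at the reactant end of the path at ωB97M-V/def2-TZVP//B3LYP-D3(BJ)/def2-SVP in the gas phase.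

Now hold the calculation to the one bond that the drawing marks as breaking, C5-C3. At what point of the stretch does C5-C3 pass the midpoint of its change? C5-C3 reaches half of its change at 43% of the stretch of the path in which the bonds change. What remains of C5-C3 at the middle of the stretch? The point at 50% of the stretch of the path in which the bonds change has an electronic energy at B3LYP-D3(BJ)/def2-SVP in the gas phase of 26.0 kcal/mol above the minimum at the reactant end of the path, with 2.18 Å for C5-C3 (bond order 0.42). Is C5-C3 truly gone by the close of the stretch? The point at 98% of that stretch has an energy of 9.0 kcal/mol, with 2.60 Å for C5-C3 (bond order 0.11). The path goes on beyond the point at 98% of that stretch: the energy there is still 15.1 kcal/mol above the minimum at the product end of the path. The step has a reaction energy of -6.1 kcal/mol in electronic energy between the minima at the two ends of the path at B3LYP-D3(BJ)/def2-SVP in the gas phase.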